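Read as drawn, `O=c1o[cH:5][cH:8][cH:6][cH:4]1.c1ccc([C:7]#[CH:2])nc1>>O=C1O[C@@H:5]2[CH:8]=[CH:6][C@H:4]1[C:7](c1ccccn1)=[CH:2]2` has a carbonyl group next to C4 and the ring oxygen on C5 of the pyrone `O=c1cccco1`, while the alkyne `[CH:2]#[C:7]c1ccccn1` carries a pyridine ring on C7, attached through the ring carbon next to the nitrogen, and a hydrogen on C2.

The step drawn here, read from left to right, is a Diels-Alder reaction of a 2-pyrone with an alkyne.

The pyrone is a six-membered cyclic ester with two ring double bonds. Drawn with localised bonds, those two are C4-C6 and C8-C5, and C6-C8 is a single bond. The alkyne is terminal, and its triple bond is C7-C2. The product side holds one molecule, `O=C1O[C@@H]2C=C[C@H]1C(c1ccccn1)=C2`, a bridged bicyclic lactone.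

Two bonds form: C4-C7 and C5-C2. The carbon bearing the pyridine ring is thus bonded to the carbon next to the carbonyl group, and the alkyne carbon bearing hydrogen is bonded to the carbon that holds the ring oxygen. No bond breaks outright. C4-C6 drops to a single bond, C8-C5 drops to a single bond, and C6-C8 rises to a double bond. C7-C2, a triple bond in the alkyne, is a double bond in the product. C4 and C5 are the bridgeheads, each a stereocentre bearing one hydrogen, with the configuration given in the drawing. Three bridges of two atoms join them: the carbonyl carbon with the ring oxygen, C6 with C8, and C7 with C2.

A single level serves throughout, B3LYP-D3(BJ)/def2-SVP in the gas phase, for geometries and harmonic frequencies too; a reaction energy here is the product side's energy less the reactant side's, taken between the separate, relaxed molecules of the two sides; in this class two molecules become one; free energies are for ideal gases at 298.15 K, each species at 1 atm.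

This step's reaction energy is -40.5 kcal/mol in electronic energy and -22.5 kcal/mol in free energy: a correction of +18.0 kcal/mol.

The entropy term alone comes to +14.8 kcal/mol: the product is one molecule where two moved and turned freely, and that motion is now vibration; the rest of the correction, +3.2 kcal/mol, is zero-point energy and thermal enthalpy.

Taking every class together, over 22,021 computed steps in which two molecules become one, none larger than 28 non-hydrogen atoms, the median of the corrections is +18.1 kcal/mol and four in five fall between +16.1 kcal/mol and +19.7 kcal/mol; so a step of no known class is estimated by its electronic reaction energy plus 18.1 kcal/mol, with 2.0 kcal/mol as the margin. That count is mostly of cycloadditions, though, and a whole class of any kind can lie outside its margin, often at about 15 kcal/mol.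

Narrowed to this class (389 counted steps) the median correction is +18.1 kcal/mol and four in five fall between +16.6 kcal/mol and +18.9 kcal/mol; this step's own correction lies inside that range.

For a further step of the class: add 18.1 kcal/mol to its electronic reaction energy to obtain the one in free energy; margin 1.5 kcal/mol (how far that range reaches from its median); both margins are on the correction between the two kinds of energy, neither on the level's own error.

For this step the count of molecules alone leads to -22.4 kcal/mol, the calculation to -22.5 kcal/mol: a gap of 0.1 kcal/mol, inside the count's margin of 2.0 kcal/mol.

With the class known, -40.5 kcal/mol plus 18.1 kcal/mol comes to -22.4 kcal/mol, which leaves 0.1 kcal/mol to the computed -22.5 kcal/mol, inside the class's margin of 1.5 kcal/mol; of the two rules neither lands nearer.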